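The two reactions are the methyl member, `C/[N:6]=[N+:3](\C)[N-:2]C.C[C:9]#[CH:4]>>C[N:6]1[N:3](C)[N:2](C)[C:9](C)=[CH:4]1`, and the trifluoroacetyl member, `C/[N:6]=[N+:3](\C)[N-:2]C(=O)C(F)(F)F.C[C:9]#[CH:4]>>C[N:6]1[N:3](C)[N:2](C(=O)C(F)(F)F)[C:9](C)=[CH:4]1`. The pair shown is made of two reactions of a single class: from left to right as drawn, a 1,3-dipolar cycloaddition of an azimine to an alkyne each time.

One group separates the two drawings: the substituent on N2 is a methyl group in the methyl member and a trifluoroacetyl group in the trifluoroacetyl member. In both members the left-hand side consists of two separate molecules. One is an open chain of three nitrogen atoms, in which N6 carries a methyl group and is double-bonded to N3, N3 carries a methyl group and a formal positive charge, and N2 carries the formal negative charge. The other is the alkyne, with a hydrogen on C4 and a methyl group on C9. The right-hand side is a single molecule containing a five-membered ring of N6, N3, N2, C9 and C4, with neither formal charge left. Two bonds form: N6-C4 and N2-C9. N6-N3 drops to a single bond. C4-C9 is triple on the left-hand side and double on the right-hand side, and no pair of bonded atoms comes apart. The changed group is attached directly to N2 on both sides: on the left-hand side to the chain end that bears the negative charge, on the right-hand side to the ring atom bonded to C9. N2 is itself one of the atoms whose bonds change.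

Structures are not part of the comparison: reactants and products are those of B3LYP-D3(BJ)/def2-SVP, and so are the harmonic frequencies; lower means further towards the negative; at 1.0 kcal/mol or less apart, two reaction energies are too close to call; right-hand side less left-hand side, taken between the separate, relaxed molecules of the two sides: that is either member's reaction energy; the four reaction energies are computed at B3LYP-D3(BJ)/def2-SVP for the gas phase; each free energy is that of ideal gases at 1 atm and 298.15 K; where two molecules become one, the free motion of two is traded for vibration in one, and the entropy so lost puts the reaction energy in free energy above the electronic one. In electronic energy, -52.5 kcal/mol is computed as the reaction energy of the methyl member, -64.5 kcal/mol as that of the trifluoroacetyl member, so that the trifluoroacetyl member lies 12.0 kcal/mol lower. The reaction energies in free energy are -36.2 kcal/mol (the methyl member) and -46.4 kcal/mol (the trifluoroacetyl member); the two differ by 10.2 kcal/mol, with the trifluoroacetyl member the lower. The difference, the trifluoroacetyl member's reaction energy less the methyl member's, is itself a reaction energy: that of a formal exchange, the trifluoroacetyl member's reaction run forwards and the methyl member's run backwards. As the kind of energy changes, the methyl member's reaction energy shifts by +16.3 kcal/mol, the trifluoroacetyl member's by +18.1 kcal/mol; that takes the difference from -12.0 kcal/mol to -10.2 kcal/mol: a change of 1.8 kcal/mol. The count for this class covers 570 pairs built from 377 reactions: signs aside, the median is 17.1 kcal/mol for a reaction energy's shift and 0.7 kcal/mol for a difference's change, and 1.3 kcal/mol bounds the change in eight pairs out of ten; for the 447 pairs that can be ranked in electronic energy, the ranking in free energy is the same in 418, reversed in 1 and too close to call in 28; that count includes this pair. If the pair is a new one of this class, the difference in free energy can be put equal to the one in electronic energy, a rule that is off by 1.3 kcal/mol or less eight times out of ten; the lower member stays the lower in 418 of 447 pairs that can be ranked; one reaction energy alone shifts by 17.1 kcal/mol in the median, at least double the 0.7 kcal/mol of a difference; agreement between the two settings is counted; the accuracy of the harmonic treatment is a separate matter. Carried over unchanged, this pair's difference would be off by 1.8 kcal/mol, outside the 1.3 kcal/mol allowed; and the trifluoroacetyl member keeps the lower reaction energy from electronic energy to free energy.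

How often such an estimate holds was counted on some computed cases of the class; for further cases it may hold less often.

With the geometries unchanged, a better level, ωB97M-V/def2-TZVP, gives electronic reaction energies of -52.5 kcal/mol for the methyl member and -61.5 kcal/mol for the trifluoroacetyl member.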